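`c1ccc(C[N+:2]([BH3-:5])=[CH2:3])cc1`

Groups first. N2 bears a benzyl group, joined through its unlabelled methylene carbon, with the phenyl ring attached to that carbon. N2 also bears B5 by a single bond and C3 by a double bond. C3 is a methylene end with two hydrogens of its own; B5 carries three hydrogens, one of them named H5. As drawn, N2 has a formal plus charge and B5 a formal minus charge. Drawn out, the step is `c1ccc(C[N+:2]([BH3-:5])=[CH2:3])cc1>>c1ccc(C[N:2]([BH2:5])[CH3:3])cc1`. As drawn, from left to right, this step is a hydride shift from boron to carbon in the Lewis adduct of a borane and an imine. The step starts from the Lewis adduct of the borane and the imine, and the B-N bond stays; the saddle point and the path are computed here for that adduct alone, in the gas phase. In the drawing, B5 and C3 are both neighbours of N2 and are unbonded to each other, and H5 passes between these two neighbours. The B5-H5 bond breaks and the H5-C3 bond forms. C3-N2 drops to a single bond. New in the product: C3 is now a methyl group on N2, B5 bears two hydrogens, and both formal charges are gone, leaving a neutral nitrogen with three single bonds. The geometries come from B3LYP-D3(BJ)/def2-SVP; the barriers, electronic energies in the gas phase, count from the reactant at its lowest located minimum. The barrier of this step: 30.3 kcal/mol at B3LYP-D3(BJ)/def2-SVP; 28.9 kcal/mol at ωB97M-V/def2-TZVP; the move, -1.4 kcal/mol. Eight of ten of the 108 steps of its class computed alike show a move between -1.8 kcal/mol and +0.3 kcal/mol, with a median of -0.6 kcal/mol: this step lies inside that span. A median move of -0.6 kcal/mol is less than the scatter around it: the allowance counts for more than the median; take what B3LYP-D3(BJ)/def2-SVP gives for the barrier of a next step computed alike, add the class's median, and the result estimates the ωB97M-V/def2-TZVP barrier within an allowance of 1.2 kcal/mol: in the class itself that held for eight of ten or more of the steps. Before anything is added, this step's two barriers stand 1.4 kcal/mol apart; the median puts the sum at 29.7 kcal/mol, a distance of 0.8 kcal/mol: within the allowance. This step is itself among the 108 steps counted.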